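Which bonds change in the step `CC(=O)OC[CH2:6][S:3][S@@:7](C)=[O:9]>>CC(=O)OC[CH:6]=[S:3].C[S:7][OH:9]`, and what barrier does it have?

The bonds change in a ring of five atoms at the saddle point: C6, S3, S7, O9 and H6. As drawn, from left to right, this step is a syn elimination of a thiosulfinate over five centres, giving a thiocarbonyl compound and a sulfenic acid.

The reactant is an acetate ester of a two-carbon chain, and the other end of that chain carries the thiosulfinate unit. C6 is the methylene carbon bonded to S3, and it bears two hydrogens, H6 among them; the neighbouring methylene carbon carries the ester oxygen. S3 is bonded to C6 and S7. S7 is a stereocentre as drawn and bears a methyl group, S3 and O9, which is drawn doubly bonded to it. H6 passes from C6 to O9: the H6-C6 bond breaks and H6-O9 forms. The S3-S7 bond breaks, which parts the molecule in two. C6-S3 rises to a double bond and S7-O9 drops to a single bond. The products are the thiocarbonyl compound `CC(=O)OC[CH:6]=[S:3]`, in which C6 now bears one hydrogen, and the sulfenic acid `C[S:7][OH:9]`, in which O9 now bears the former H6.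

In this class one molecule passes through the saddle point; level, geometries and harmonic frequencies: B3LYP-D3(BJ)/def2-SVP, gas phase; both barriers count from the reactant at its lowest located minimum. Zero-point energy is what a molecule's vibrations keep at absolute zero; a barrier takes in its change from starting point to saddle point. This step has an electronic barrier of 17.3 kcal/mol; with zero-point energy it stands at 13.8 kcal/mol: a correction of -3.5 kcal/mol. 96 steps counted for the class: a median correction of -3.5 kcal/mol, four in five between -3.9 kcal/mol and -3.3 kcal/mol; this step's correction lies inside that range. Taking 3.5 kcal/mol off the electronic barrier of each of these steps gave the one with zero-point energy to within 0.4 kcal/mol in at least four cases in five: the margin to keep. Here: 13.8 kcal/mol with the median correction, 13.8 kcal/mol by the calculation: 0.0 kcal/mol apart, inside the margin. The def2-SVP basis is too small for the bonds of oxidised sulfur. On the same geometries the more reliable ωB97M-V/def2-TZVP gives this step an electronic barrier of 27.4 kcal/mol.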